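The sulfine `CC(C)/[CH:8]=[S+:5]/[O-:4]` carries an isopropyl group on C8, the carbon bonded to S5, and O4 sits on the sulfur. The alkene `c1cc([CH:6]=[CH2:3])co1` carries a furan ring on C6, and its other end, C3, is a bare methylene end. The whole step is `CC(C)/[CH:8]=[S+:5]/[O-:4].c1cc([CH:6]=[CH2:3])co1>>CC(C)[C@H:8]1[S:5][O:4][C@@H:6](c2ccoc2)[CH2:3]1`. As drawn, from left to right, this step is a 1,3-dipolar cycloaddition of a sulfine (a thiocarbonyl oxide) to an alkene.

Two new bonds are drawn, C8-C3 and O4-C6. C8 and O4 belong to the sulfine and C3 and C6 to the alkene, so a five-membered ring closes through C8, S5, O4, C6 and C3. The C3-C6 bond drops to a single bond, and so does C8-S5. The isopropyl group stays on C8 and the furan ring on C6. The saddle point between the two ends is endo, and its reacting atoms form a ring of five atoms.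

How high does that saddle point stand? How much of the answer depends on the kind of energy quoted, and how much on the level of theory?

What follows is electronic energy at ωB97M-V/def2-TZVP on geometries from B3LYP-D3(BJ)/def2-SVP in the gas phase wherever nothing else is named, with each barrier counted from the separated molecules. The calculation gives a barrier in electronic energy above the separated molecules at ωB97M-V/def2-TZVP//B3LYP-D3(BJ)/def2-SVP in the gas phase that comes to 14.4 kcal/mol. The next kind of energy along yields a barrier in electronic energy with zero-point energy above the separated molecules at ωB97M-V/def2-TZVP//B3LYP-D3(BJ)/def2-SVP in the gas phase that comes to 15.9 kcal/mol. The enthalpy of activation is the difference in enthalpy between the saddle point and the starting molecules, with zero-point and thermal terms and the pressure-volume work included. For this saddle point it appears as a barrier in enthalpy above the separated molecules at ωB97M-V/def2-TZVP//B3LYP-D3(BJ)/def2-SVP in the gas phase that comes to 15.3 kcal/mol. The step to free energy brings a barrier in free energy (harmonic, 1 atm) above the separated molecules at ωB97M-V/def2-TZVP//B3LYP-D3(BJ)/def2-SVP in the gas phase that comes to 29.4 kcal/mol. A different treatment of the low modes yields a barrier in free energy (low modes after Grimme, 1 atm) above the separated molecules at ωB97M-V/def2-TZVP//B3LYP-D3(BJ)/def2-SVP in the gas phase that comes to 30.1 kcal/mol. The standard state is the remaining choice, and it brings a barrier in free energy (harmonic, 1 M) above the separated molecules at ωB97M-V/def2-TZVP//B3LYP-D3(BJ)/def2-SVP in the gas phase that comes to 27.5 kcal/mol. With both choices made, the figure is a barrier in free energy (low modes after Grimme, 1 M) above the separated molecules at ωB97M-V/def2-TZVP//B3LYP-D3(BJ)/def2-SVP in the gas phase that comes to 28.3 kcal/mol. The same corrections can also be quoted at the level of the geometries. There, going from electronic energy to electronic energy with zero-point energy at B3LYP-D3(BJ)/def2-SVP in the gas phase raises the barrier, counted from the separated molecules, by 1.5 kcal/mol. For the free energy, going from electronic energy to free energy (harmonic, 1 M) at B3LYP-D3(BJ)/def2-SVP in the gas phase raises the barrier, counted from the separated molecules, by 13.1 kcal/mol.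

The next question leaves the structures untouched and changes the electronic method alone. Keeping the structures of the saddle point and of the minima on both sides as B3LYP-D3(BJ)/def2-SVP gave them, the barrier in electronic energy above the separated molecules in the gas phase is 3.6 kcal/mol at B3LYP-D3(BJ)/def2-SVP, 10.9 kcal/mol at B3LYP-D3(BJ)/def2-TZVP, 8.1 kcal/mol at M06-2X/6-31G(d), 12.0 kcal/mol at ωB97X-D/6-311+G(d,p) and 14.4 kcal/mol at ωB97M-V/def2-TZVP. Taken one at a time, set against B3LYP-D3(BJ)/def2-SVP, B3LYP-D3(BJ)/def2-TZVP//B3LYP-D3(BJ)/def2-SVP raises the barrier, counted from the separated molecules, by 7.3 kcal/mol, both in electronic energy in the gas phase. Next in the row, set against B3LYP-D3(BJ)/def2-SVP, M06-2X/6-31G(d)//B3LYP-D3(BJ)/def2-SVP raises the barrier, counted from the separated molecules, by 4.5 kcal/mol, both in electronic energy in the gas phase. Likewise, set against B3LYP-D3(BJ)/def2-SVP, ωB97X-D/6-311+G(d,p)//B3LYP-D3(BJ)/def2-SVP raises the barrier, counted from the separated molecules, by 8.4 kcal/mol, both in electronic energy in the gas phase.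

The path ends at the ring `CC(C)[C@@H]1C[C@H](c2ccoc2)OS1`. The calculation finds a reaction energy of -32.2 kcal/mol in electronic energy between the minima at the two ends of the path at B3LYP-D3(BJ)/def2-SVP in the gas phase. The step has a reaction energy of -27.6 kcal/mol in electronic energy between the minima at the two ends of the path at ωB97M-V/def2-TZVP//B3LYP-D3(BJ)/def2-SVP in the gas phase.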